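What does a change of group do to a rearrangement when the group stands on an atom that forms and breaks no bond? The two reactants, `[CH2:10]=[CH:2][CH2:9][O:5][c:7]1[cH:12][cH:11][c:1](OC(C)=O)[cH:6][cH:13]1` and `[CH2:10]=[CH:2][CH2:9][O:5][c:7]1[cH:12][cH:11][c:1](CC)[cH:6][cH:13]1`, differ at one place: ring carbon C1 bears an acetoxy group in the one and an ethyl group in the other. The allyl chain is attached through O5 to C7, and C7 is para to C1. Written for the acetoxy member, the reaction is `CC(=O)O[c:1]1[cH:11][cH:12][c:7]([O:5][CH2:9][CH:2]=[CH2:10])[cH:13][cH:6]1>>CC(=O)O[C:1]1=[CH:11][C@H:12]([CH2:10][CH:2]=[CH2:9])[C:7](=[O:5])[CH:13]=[CH:6]1`. Reading the two sides, C12-C10 forms and O5-C9 breaks. C7-O5 rises to a double bond, C9-C2 rises to a double bond, and C2-C10 drops to a single bond. C1 is bonded to neither C12 nor C7, and it takes part through the ring: C11-C1 rises to a double bond and C1-C6 drops to a single bond. The ring of each product is drawn as a ketone at C7, with the allyl chain and a hydrogen on C12. The group on C1 stays in place throughout.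

Does the barrier respond to a change at this position, and in which direction? Do the forming and the breaking bond stand differently at the transition state? For the energies, what follows is electronic energy at ωB97M-V/def2-TZVP on geometries from B3LYP-D3(BJ)/def2-SVP in the gas phase wherever nothing else is named, with each barrier counted from the reactant at its lowest located minimum. From the ethyl member to the acetoxy member the barrier in electronic energy above the reactant at its lowest located minimum at ωB97M-V/def2-TZVP//B3LYP-D3(BJ)/def2-SVP in the gas phase goes down by 1.4 kcal/mol, from 40.1 kcal/mol to 38.7 kcal/mol.

The next thing to look at is each member's transition state. C12 is two bonds from C1, and C12-C10 is the new bond there. O5-C9 is the bond lost at the other end of the allyl chain. How long is each of these bonds in the two members, and what charge do the reacting atoms carry? For the charges and the progress of the bonds, charges are IAO charges and bond orders are Wiberg bond orders in the IAO basis, at B3LYP-D3(BJ)/def2-SVP. In the calculation, the two members are about the same in the C12-C10 distance, the O5-C9 distance, the charge on C12, the charge on O5, the charge on C9 and the charge on C10, all at the transition state.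

Which of the two bonds has come further within each member? At the transition state of the acetoxy member, O5-C9 is further along than C12-C10, and at the transition state of the ethyl member, O5-C9 is further along than C12-C10. Where does each saddle point stand on the path from reactant to product? The transition state is central in both members.

Where does the step end? For the two ketones and their reactants, the reaction energy in electronic energy between the separate, relaxed molecules of the two sides at ωB97M-V/def2-TZVP//B3LYP-D3(BJ)/def2-SVP in the gas phase for the ethyl member, 8.4 kcal/mol, and that for the acetoxy member, 8.8 kcal/mol, are about the same. Finally, the barrier in electronic energy above the reactant at its lowest located minimum at B3LYP-D3(BJ)/def2-SVP in the gas phase for the ethyl member, 34.3 kcal/mol, is higher than that for the acetoxy member, 33.2 kcal/mol.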